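What do the drawn structures actually show? The step in question is `Cl[C:3]1=[CH:4]C[CH:1]=[CH:6]1.CC[C:8](C)=[S:2]>>CC[C@:8]1(C)[C@H:4]2C[C@H:1]([CH:6]=[C:3]2Cl)[S:2]1`. Here partner A is `Cl[C:3]1=[CH:4]C[CH:1]=[CH:6]1`, which bears C1, C3, C4 and C6, and partner B is `CC[C:8](C)=[S:2]`, which bears S2 and C8. Begin with the groups on the reacting atoms. In partner A a chlorine sits on C3, a ring methylene joins C4 to C1, and C1, C4 and C6 each carry one hydrogen. In partner B, C8 carries a methyl and an ethyl group and is double-bonded to S2.

The step drawn here, read from left to right, is a hetero-Diels-Alder reaction of a diene with a thiocarbonyl compound.

The drawing demands this much: C4-C8 and C1-S2 form, C8-S2 drops to a single bond, C4-C3 and C6-C1 drop to single bonds, and C3-C6 rises to a double bond. What remains open? How long are the new contacts at the transition state, and where does that point lie between reactants and product? How high is the barrier, and where does the step end?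

Take the geometry to begin with. The optimised saddle point has C4-C8 at 2.24 Å and C1-S2 at 2.56 Å at the transition state, and the path ends with C4-C8 at 1.58 Å at the product end of the path and C1-S2 at 1.88 Å. The reacting atoms form a ring of six atoms at the transition state, and its shape is endo, with ethyl as the reference group. Those are lengths between different pairs of atoms, one pair with sulfur in it. Bond orders are Wiberg bond orders in the IAO basis, at B3LYP-D3(BJ)/def2-SVP. How far has each new bond come in those terms? The bond order of C4-C8 at the transition state, 0.37, is larger than that of C1-S2, 0.31. C4-C8 stands at 39% of its change in bond order at the transition state, and C1-S2 stands at 33% of its change in bond order. The two forming bonds have made 36% of their change in bond order on average, and the saddle point is early. What is left of the drawn double bond between C8 and S2 at that point? The saddle point shows a bond order of 1.44 for C8-S2 at the transition state. Does anything interrupt the path? In the calculation, along the path the bonds change in one stage.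

Now the height. Unless something else is named, an energy here is an electronic energy at PBE0-D3(BJ)/def2-TZVP on geometries from B3LYP-D3(BJ)/def2-SVP in the gas phase and a barrier is counted from the separated molecules. The calculation puts the step at a barrier of 4.8 kcal/mol in electronic energy above the separated molecules at PBE0-D3(BJ)/def2-TZVP//B3LYP-D3(BJ)/def2-SVP in the gas phase. What does it cost to bend each partner into shape? The electronic distortion energy of partner A at B3LYP-D3(BJ)/def2-SVP in the gas phase, 13.0 kcal/mol, is larger than that of partner B, 9.3 kcal/mol. Against that stands the attraction between them: the 13.0 kcal/mol of electronic energy to distort partner A, the 9.3 kcal/mol of electronic energy to distort partner B and the electronic interaction energy of -19.6 kcal/mol between them add up to the barrier of 2.7 kcal/mol in electronic energy above the separated molecules at B3LYP-D3(BJ)/def2-SVP in the gas phase. Which pairing of frontier orbitals has the narrower gap? The gap from the HOMO of partner B to the LUMO of partner A at B3LYP-D3(BJ)/def2-SVP, 4.9 eV, is larger than the gap from the HOMO of partner A to the LUMO of partner B at B3LYP-D3(BJ)/def2-SVP, 4.3 eV. Where does the step end? For the end point, the calculation arrives at a reaction energy that comes to -31.0 kcal/mol in electronic energy between the separate, relaxed molecules of the two sides at PBE0-D3(BJ)/def2-TZVP//B3LYP-D3(BJ)/def2-SVP in the gas phase.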